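The question is how far along its path the saddle point of this step lies, how that goes with the reaction energy inside its class and from class to class, and whether this step goes with its class.

At the reactant end of the path, before any bond has started to change, there is one molecule, `COC(=O)c1cccc(-n2nc(C)oc2=O)c1`. The step as drawn, with its reacting atoms labelled, is `COC(=O)c1cccc(-[n:2]2[n:6][c:8](C)[o:7][c:1]2=O)c1>>COC(=O)c1cccc([N-:2][N+:6]#[C:8]C)c1.O=[C:1]=[O:7]`. As drawn, from left to right, this step is a loss of carbon dioxide from a 1,3,4-oxadiazol-2(3H)-one to a nitrile imine.

Take the reactant atom by atom. Its heterocycle has five ring atoms, joined in the order N2, N6, C8, O7, C1 and back to N2. N2 is a ring nitrogen with three neighbours: N6, C1 and a carbon of a benzene ring. That benzene ring also carries an ester group, a methyl ester, with one ring carbon between the carbon that holds N2 and the carbon that holds the ester group. N6 is the second ring nitrogen; its two neighbours are N2 and C8, and it carries no substituent. C8-N6 is drawn as a double bond. C8 carries a methyl group and is joined to O7 by a single bond. O7 is the ring oxygen, with C8 and C1 as its neighbours. C1 is a carbonyl carbon: it holds an exocyclic oxygen by a double bond and lies between O7 and N2.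

Now the changes, read from the two sides of the arrow. Two bonds break in this step, C8-O7 and N2-C1, and both belong to the ring. No pair of atoms that was apart in the reactant becomes bonded. Cutting these two bonds opens the ring into two fragments. One fragment is C1 with O7 and the exocyclic oxygen: C1-O7 rises to a double bond, and the product is carbon dioxide, `O=C=O`. The other fragment is the chain of N2, N6 and C8: C8-N6 rises to a triple bond, and the product is `C[C:8]#[N+:6][N-:2]c1cccc(C(=O)OC)c1`. As drawn, that product has a formal negative charge on N2 and a formal positive charge on N6, and these two atoms stay bonded to each other. The benzene ring with its ester group stays on N2, and the methyl group stays on C8. One molecule goes in and two come out.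

Counted from the minimum at the reactant end of the path, the energies are electronic, at B3LYP-D3(BJ)/def2-SVP in the gas phase; how far a bond has come is measured by the share made of its change in Wiberg bond order from end to end of the path. The step has a barrier of 53.4 kcal/mol and a reaction energy of +37.2 kcal/mol. The saddle point has C8-O7 at 2.30 Å (bond order 0.15) and N2-C1 at 1.76 Å (bond order 0.54). There the two breaking bonds have come 70% of their way on the mean; in its class, 44 steps computed alike, the median is 70% and eight of ten lie between 68% and 70%: this step lies at the upper edge of that span, within a point of its end. Of these steps the half with a reaction energy of +37.1 kcal/mol or under has its saddle points at a median of 70%, the other half at 70%: within a point of each other: in this class the two halves do not part; this step is of the more uphill half. Three classes, computed alike and ordered by their median reaction energies, each with that median and, behind it, the median of how far the bonds have come at its saddle points: 78 steps of the kind a Diels-Alder reaction with an alkyne as the dienophile: -54.9 kcal/mol, 29%; 148 steps of the kind a transfer of two hydrogens from an amine borane to a carbonyl group: -16.1 kcal/mol, 38%; this step's own class, 44 steps: +37.1 kcal/mol, 70%. Of every 100 steps of this step's class 98 have the bond in C8-O7's place further along at the saddle point, 0 the one in N2-C1's place, and in 2 the two are level or no call can be made; in this step C8-O7 is the further along. Within 2 points of the median of this step's class: there lie eight of ten or more of its steps, and so much a next step of the class has to allow for.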